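`CC(=O)c1ccc([C:4]#[N+:8][CH-:6][C:2](C)=[CH2:7])cc1`

C4-C7 is the one bond that has to be made in `CC(=O)c1ccc([C:4]#[N+:8][CH-:6][C:2](C)=[CH2:7])cc1>>CC(=O)c1ccc([C:4]2=[N:8][CH:6]=[C:2](C)[CH2:7]2)cc1`, and none has to break outright. It joins C4, the carbon that carries the aryl ring, to C7, the methylene end of the vinyl unit. The drawing also rearranges the bonds around that new link: C4-N8 is triple on the left and double on the right, C2-C7 drops to a single bond, and C6-C2 rises to a double bond. The left side has formal charges, plus on N8 and minus on C6, and the right side has none. The ring drawn on the right has five members. The acetyl group is drawn alike on both sides.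

As drawn, from left to right, this step is a 1,5-electrocyclisation of a C-vinyl nitrile ylide.

How high does the saddle point stand on the way to that ring? And is its height one number or several? Barriers are counted from the reactant at its lowest located minimum; unless something else is named they are given in electronic energy, in the gas phase, at ωB97M-V/def2-TZVP//B3LYP-D3(BJ)/def2-SVP. The calculation gives a barrier of 10.6 kcal/mol in electronic energy above the reactant at its lowest located minimum at ωB97M-V/def2-TZVP//B3LYP-D3(BJ)/def2-SVP in the gas phase.

What becomes of that number when the kind of energy changes? Zero-point energy is the vibrational energy that a molecule retains even in its lowest quantum state. Counting it brings a barrier of 10.1 kcal/mol in electronic energy with zero-point energy above the reactant at its lowest located minimum at ωB97M-V/def2-TZVP//B3LYP-D3(BJ)/def2-SVP in the gas phase. Enthalpy comes next, with a barrier of 9.6 kcal/mol in enthalpy above the reactant at its lowest located minimum at ωB97M-V/def2-TZVP//B3LYP-D3(BJ)/def2-SVP in the gas phase. The harmonic treatment of free energy yields a barrier of 11.3 kcal/mol in free energy (harmonic, 1 atm) above the reactant at its lowest located minimum at ωB97M-V/def2-TZVP//B3LYP-D3(BJ)/def2-SVP in the gas phase. A change of standard state within that treatment yields a barrier of 11.3 kcal/mol in free energy (harmonic, 1 M) above the reactant at its lowest located minimum at ωB97M-V/def2-TZVP//B3LYP-D3(BJ)/def2-SVP in the gas phase. The treatment of the low modes is the next choice, and here the saddle point has a barrier of 10.8 kcal/mol in free energy (low modes after Grimme, 1 atm) above the reactant at its lowest located minimum at ωB97M-V/def2-TZVP//B3LYP-D3(BJ)/def2-SVP in the gas phase. With the other standard state, it has a barrier of 10.8 kcal/mol in free energy (low modes after Grimme, 1 M) above the reactant at its lowest located minimum at ωB97M-V/def2-TZVP//B3LYP-D3(BJ)/def2-SVP in the gas phase.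

What happens if the structures stay untouched and only the method for the energy is exchanged? With the saddle point and the minima on both sides kept as optimised at B3LYP-D3(BJ)/def2-SVP, the barrier in electronic energy above the reactant at its lowest located minimum in the gas phase comes to 12.7 kcal/mol at B3LYP-D3(BJ)/def2-SVP, 12.7 kcal/mol at B3LYP/6-31G(d), 12.3 kcal/mol at B3LYP-D3(BJ)/def2-TZVP and 10.6 kcal/mol at ωB97M-V/def2-TZVP. Two of these can be compared directly with the level of the geometry. Set against B3LYP-D3(BJ)/def2-SVP, B3LYP/6-31G(d)//B3LYP-D3(BJ)/def2-SVP moves the barrier, counted from the reactant at its lowest located minimum, by 0.0 kcal/mol, which counts as about the same, both in electronic energy in the gas phase. For the other one, set against B3LYP-D3(BJ)/def2-SVP, B3LYP-D3(BJ)/def2-TZVP//B3LYP-D3(BJ)/def2-SVP moves the barrier, counted from the reactant at its lowest located minimum, by 0.4 kcal/mol, which counts as about the same, both in electronic energy in the gas phase.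

What does a surrounding continuum do to the barrier? Four treatments address this, taken here in pairs. For the first pair, going from the gas phase to a conductor-like polarizable continuum model of acetonitrile at B3LYP-D3(BJ)/def2-SVP, in electronic energy, moves the barrier, counted from the reactant at its lowest located minimum, by 0.0 kcal/mol, which counts as about the same, and going from the gas phase to the SMD (solvation model based on density) continuum model of acetonitrile at B3LYP-D3(BJ)/def2-SVP, in electronic energy, moves the barrier, counted from the reactant at its lowest located minimum, by 0.1 kcal/mol, which counts as about the same. For the second pair, going from the gas phase to a conductor-like polarizable continuum model of toluene at B3LYP-D3(BJ)/def2-SVP, in electronic energy, moves the barrier, counted from the reactant at its lowest located minimum, by 0.0 kcal/mol, which counts as about the same, and going from the gas phase to the SMD (solvation model based on density) continuum model of toluene at B3LYP-D3(BJ)/def2-SVP, in electronic energy, moves the barrier, counted from the reactant at its lowest located minimum, by 0.5 kcal/mol, which counts as about the same.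

Where does the step lead?

The ring closure has a reaction energy in electronic energy between the minima at the two ends of the path at B3LYP-D3(BJ)/def2-SVP in the gas phase that comes to -44.6 kcal/mol.

It also has a reaction energy in electronic energy between the minima at the two ends of the path at ωB97M-V/def2-TZVP//B3LYP-D3(BJ)/def2-SVP in the gas phase that comes to -52.2 kcal/mol.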